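A student asks: for the step `C[SiH:9](C)[C@H:4]1[CH:2]=[CH:3][CH:5]=[C:7]1C1CCC1>>C[SiH:9](C)[C@@H:2]1[CH:4]=[C:7](C2CCC2)[CH:5]=[CH:3]1`, how much of the bond change has been made at the saddle point, and does this step go with the rest of its class?

Let us begin with the bonds that have to be made and broken: Si9-C2 forms and Si9-C4 breaks. Both belong to the silicon atom Si9, which carries two methyl groups and one hydrogen and keeps all three in the product. So the dimethylsilyl group stays whole and exchanges one ring carbon for another.

The step drawn here, read from left to right, is a [1,5]-sigmatropic shift of a silyl group around a cyclopentadiene ring.

Now let us go through the reactant slowly, atom by atom. It is a five-membered carbon ring with two double bonds and one saturated ring carbon. That saturated carbon is C4, which holds Si9 and a hydrogen. C4 is bonded to C2 and to C7. C2 bears a hydrogen and stands in the double bond C2-C3. C7 bears the cyclobutyl group and stands in the double bond C5-C7. C3 and C5 each bear one hydrogen, and the bond C3-C5 is drawn single.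

Look at what surrounds the reacting atoms. The silicon starts on C4, a direct neighbour of the ring carbon with the cyclobutyl group. The carbon that receives it, C2, carries a hydrogen and no other group.

Next comes the product, which is an isomer of the reactant with the same five-membered carbon ring. Si9 stands on C2, and C2 is now the saturated ring carbon, holding the silicon and its hydrogen. The double bonds have moved in the same step: C4-C7 rises to a double bond and C3-C5 rises to a double bond, while C2-C3 drops to a single bond and C5-C7 drops to a single bond. C4 now bears a hydrogen alone. The cyclobutyl group stays on C7, and C4 stands between C7 and the silicon-bearing carbon C2. The group on the ring has therefore gone from a direct neighbour of the silicon-bearing carbon to one atom removed from it.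

How far a bond has come means the share that it has made of its change in Wiberg bond order between the path's two ends; energies are electronic, at B3LYP-D3(BJ)/def2-SVP, in the gas phase, counted from the minimum at the reactant end of the path. 14.2 kcal/mol up to the saddle point, -0.2 kcal/mol from end to end of the path. At the saddle point Si9-C2 measures 2.17 Å (bond order 0.41) and Si9-C4 measures 2.18 Å (bond order 0.40). On the mean the two forming and breaking bonds have come 51% of their way at the saddle point; the 152 steps of its class computed alike show a median of 51%, eight of ten between 49% and 54%: this step lies inside that span. Up to a reaction energy of +1.4 kcal/mol, their median, these steps make up the half with the lower reaction energies, with saddle points at a median of 50%; the other half at 52%: in this class the bonds have come less far at the saddle points of the steps with the lower reaction energies; this step is of the half with the lower reaction energies. Three classes, computed alike and ordered by their median reaction energies, each with that median and, behind it, the median of how far the bonds have come at its saddle points: 196 steps of the kind a retro-Diels-Alder loss of dinitrogen from the bicyclic adduct of an azine and an alkene: -35.2 kcal/mol, 39%; 415 steps of the kind a 1,3-dipolar cycloaddition of a nitrone to an alkene: -20.9 kcal/mol, 39%; this step's own class, 152 steps: +1.4 kcal/mol, 51%. In this step's class the bonds have come within 3 points of the class's median in eight of ten or more of the steps: so much to allow for on a next step of the class; less far the lower that next step's reaction energy.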